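`CC(=O)/[CH:9]=[N+:3](/C)[O-:8].CCO[C:5]#[CH:4]`

Five atoms make up the ring in which the bonds change: C9, N3, O8, C4 and C5. Three of them come from the nitrone: C9, N3 and O8. Two come from the alkyne: C5 and C4. I write the reaction down as drawn: `CC(=O)/[CH:9]=[N+:3](/C)[O-:8].CCO[C:5]#[CH:4]>>CCO[C:5]1=[CH:4][O:8][N:3](C)[C@@H:9]1C(C)=O`.

As drawn, from left to right, this step is a 1,3-dipolar cycloaddition of a nitrone to an alkyne.

I take the partners one at a time. The nitrone is `CC(=O)/[CH:9]=[N+:3](/C)[O-:8]`. C9 carries one hydrogen and the acetyl group, and it is double-bonded to N3. N3 carries a methyl group and the formal positive charge. O8 is bonded to N3 and has the formal negative charge. The alkyne is `CCO[C:5]#[CH:4]`. C4 is the terminal carbon and bears one hydrogen. C5 bears the ethoxy group. A triple bond joins C5 and C4.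

Now I match the ends. The labels pair C9 with C5 and O8 with C4, so two bonds form: C9-C5 and O8-C4. The product is `CCO[C:5]1=[CH:4][O:8][N:3](C)[C@@H:9]1C(C)=O`. I check it atom by atom. The new ring runs O8, N3, C9, C5, C4 and back to O8. C9-N3 drops to a single bond. C5-C4 goes from a triple bond to a double bond. The ethoxy group stays on C5, the acetyl group stays on C9, and the methyl group stays on N3. That is all I can read off the drawing. The rest has to come from the calculation.

The level is B3LYP-D3(BJ)/def2-SVP in the gas phase, the energies are given in electronic energy and a barrier is counted from the complex of the two partners, unless something else is named. By bond order is meant the Wiberg bond order in the IAO basis.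

My eyes stay on C9-C5 and O8-C4 as I walk the path from the reactant end. Once 25% of the stretch of the path in which the bonds change lies behind, the electronic energy at B3LYP-D3(BJ)/def2-SVP in the gas phase has come to 15.4 kcal/mol above the complex of the two partners; C9-C5 measures 2.35 Å (bond order 0.16), O8-C4 measures 2.27 Å (0.17).

Where does the transition state lie? The transition state comes at 40% of the stretch of the path in which the bonds change.

How high does it stand? The calculation gives a barrier of 18.0 kcal/mol at B3LYP-D3(BJ)/def2-SVP in the gas phase, in electronic energy, above the complex of the two partners. Right beside it I put a barrier of 20.1 kcal/mol at ωB97M-V/def2-TZVP//B3LYP-D3(BJ)/def2-SVP in the gas phase, in electronic energy, above the complex of the two partners.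

Is this transition state early or late? At the transition state the two forming bonds stand, on average, at 33% of their change in bond order; under 40% counts as early and over 60% as late, so it is early; the per cent of the stretch measures something else, the place on the way. The path has a single stage.

I look again at C9-C5 and O8-C4. Once 49% of the stretch of the path in which the bonds change lies behind, the electronic energy at B3LYP-D3(BJ)/def2-SVP in the gas phase has come to 16.7 kcal/mol above the complex of the two partners; C9-C5 measures 2.06 Å (bond order 0.45), O8-C4 measures 2.03 Å (0.45).

The point at 49% of that stretch is not the path's end: its energy stands 56.6 kcal/mol above the minimum at the product end of the path. The step as a whole carries a reaction energy of -39.9 kcal/mol at B3LYP-D3(BJ)/def2-SVP in the gas phase, in electronic energy, between the minima at the two ends of the path.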